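The reactant `CCC[C@@H:5]([CH2:2]C)[N+:1](C)(C)[O-:3]` is an amine oxide: N1 bears two methyl groups, the carbon C5 and the oxygen O3, with a positive formal charge on N1 and a negative one on O3. C5, a stereocentre as drawn, carries a propyl chain, one hydrogen and C2. Next to it, C2 is a methylene carbon that carries a methyl group, and one of its two hydrogens is the named H2. The step as drawn is `CCC[C@@H:5]([CH2:2]C)[N+:1](C)(C)[O-:3]>>CCC/[CH:5]=[CH:2]/C.C[N:1](C)[OH:3]`. As drawn, from left to right, this step is a Cope elimination.

The product side holds two neutral molecules. One is the alkene `CCC/[CH:5]=[CH:2]/C`, a six-carbon chain with the methyl group on C2 and the propyl chain on C5 drawn trans across the double bond. The other is dimethylhydroxylamine `C[N:1](C)[OH:3]`, in which N1 keeps its two methyl groups and O3 now bears the former H2. H2 passes from C2 to O3: the H2-O3 bond is new and the H2-C2 bond is gone. C5-N1 breaks, and the nitrogen parts from the carbon chain. C2-C5 rises to a double bond, with one hydrogen left on each of its two carbons. The stereocentre at C5 is gone in the alkene.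

The two levels differ in how the energy is computed, not in the structures: the geometries are those of B3LYP-D3(BJ)/def2-SVP; reaction energies are differences between the separate, relaxed molecules of the two sides; electronic energies in the gas phase are used throughout. This step's reaction energy reads -6.6 kcal/mol at B3LYP/def2-SVP and 2.0 kcal/mol at B3LYP-D3(BJ)/def2-SVP: a shift of +8.6 kcal/mol; the two levels give the reaction energy opposite signs. In this class, with 81 steps counted, the same change of level shifts the reaction energy by +8.3 kcal/mol in the median, by +6.8 kcal/mol to +10.5 kcal/mol in eight of ten; this step, one of those counted, lies inside that span. On a further step of the class, add 8.3 kcal/mol to the value at B3LYP/def2-SVP, and the result estimates that step's reaction energy at B3LYP-D3(BJ)/def2-SVP; 2.2 kcal/mol is the margin, that span's farthest reach from its median; the margin is on the shift between the two levels alone, not on how accurate either level is. Worked on this step, -6.6 kcal/mol plus 8.3 kcal/mol makes 1.7 kcal/mol; the calculation at B3LYP-D3(BJ)/def2-SVP has 2.0 kcal/mol, a gap of 0.3 kcal/mol, inside the margin; the rule aside, 8.6 kcal/mol separates the value at B3LYP/def2-SVP from the value at B3LYP-D3(BJ)/def2-SVP.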